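On seeing the structures, the forecaster thought of a ring closure along a chain of five atoms. The chain can be read off the reactant `C[CH-:1]/[NH+:9]=[CH:4]\[N:6]=[CH2:2]`: C1, which bears the methyl group and a formal negative charge, then N9 with its formal positive charge, then C4, N6 and the methylene end C2. In the product `C[CH:1]1[CH2:2][N:6]=[CH:4][NH:9]1` the two ends are joined, so a five-membered ring has closed and the formal charges are gone. What has to be known to say how hard that is?

The forecaster reasoned that the separated charges of the reactant would be costly and that the neutral ring should lie much lower in energy. It reasoned that the methyl group would not get in the way of the closure, and that it would make the carbanion less stable. The forecaster pictured the methylene end as an open partner for the new bond. It thought that the configuration of the chain would already place the two ends on the same side, so that the chain should need little rearranging. From a strongly exothermic and preorganised closure the forecaster concluded that the transition state should be early, that the new bond would still be long there, and that the barrier should be low.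

How far apart are the two ends at the saddle point? The optimised structure has C1-C2 at 2.65 Å at the transition state, against C1-C2 at 1.56 Å at the product end of the path. On that distance, the blind forecast of 2.30 Å for C1-C2 at the transition state came out 0.35 Å too short.

A length alone does not say how much of a bond is there, and a second measure has to be defined: by bond order is meant the Wiberg bond order in the IAO basis, by charge the IAO charge, at B3LYP-D3(BJ)/def2-SVP. By that measure the calculation finds a bond order of 0.37 for C1-C2 at the transition state, and C1-C2 stands at 21% of its change in bond order. What of the rest of the chain? Its bonds show a bond order of 1.26 for C1-N9, a bond order of 1.52 for C2-N6 and a bond order of 1.49 for C4-N6. Does anything happen on the way apart from this closure? In the calculation, the path runs in one stage. As to where the saddle point lies along the path, the blind forecast that the transition state would be early holds: the transition state is early.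

What remains is the energy, and before any value the convention must be fixed: barriers are counted from the minimum at the reactant end of the path; unless something else is named they are given in electronic energy, in the gas phase, at ωB97M-V/def2-TZVP//B3LYP-D3(BJ)/def2-SVP. How much does the closure release? The two minima are linked by a reaction energy in electronic energy between the minima at the two ends of the path at ωB97M-V/def2-TZVP//B3LYP-D3(BJ)/def2-SVP in the gas phase that comes to -57.4 kcal/mol. And what does it cost to reach the saddle point? The climb comes out as a barrier of 3.9 kcal/mol in electronic energy above the minimum at the reactant end of the path at ωB97M-V/def2-TZVP//B3LYP-D3(BJ)/def2-SVP in the gas phase. The blind forecast of 9.0 kcal/mol for the barrier in electronic energy above the minimum at the reactant end of the path at ωB97M-V/def2-TZVP//B3LYP-D3(BJ)/def2-SVP in the gas phase came out 5.1 kcal/mol too high.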